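In `C[C:1](=[CH2:6])/[CH:4]=[CH:8]/COC/[CH:9]=[CH:2]/F>>C[C:1]1=[CH:4][C@@H:8]2COC[C@@H:9]2[C@@H:2](F)[CH2:6]1` two bonds have to be made: C6-C2 and C8-C9. No sigma bond has to break. C6-C1 drops to a single bond. C4-C8 drops to a single bond. C2-C9 drops to a single bond. C1-C4 rises to a double bond. I check the substituents next. C1 carries the methyl group. C2 carries the fluorine. C8 and C9 already sit on one chain, two methylene groups with an oxygen between them, so the new bond between them closes a ring as well. The product has a six-membered carbon ring fused to a five-membered ring that holds the oxygen. The step drawn here, read from left to right, is an intramolecular Diels-Alder reaction. The calculation has a cis ring fusion at the saddle point.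

That settles the bonds. Now the open questions. How high is the barrier of this step? Which number do I call the barrier? How far does that number move with the kind of energy, with the level and with the medium?

I need a reference before I quote anything: the level is ωB97M-V/def2-TZVP//B3LYP-D3(BJ)/def2-SVP in the gas phase, the energies are given in electronic energy and a barrier is counted from the reactant at its lowest located minimum, unless something else is named. I begin with the bare number, and the step faces a barrier of 29.8 kcal/mol above the reactant at its lowest located minimum, in electronic energy at ωB97M-V/def2-TZVP//B3LYP-D3(BJ)/def2-SVP in the gas phase. Now I walk through the kinds of energy in turn. Next in line is a barrier of 30.1 kcal/mol above the reactant at its lowest located minimum, in electronic energy with zero-point energy at ωB97M-V/def2-TZVP//B3LYP-D3(BJ)/def2-SVP in the gas phase. Then I write down a barrier of 28.9 kcal/mol above the reactant at its lowest located minimum, in enthalpy at ωB97M-V/def2-TZVP//B3LYP-D3(BJ)/def2-SVP in the gas phase. The thermal corrections come next, and I note a barrier of 32.8 kcal/mol above the reactant at its lowest located minimum, in free energy (harmonic, 1 atm) at ωB97M-V/def2-TZVP//B3LYP-D3(BJ)/def2-SVP in the gas phase. I swap the treatment of the low modes and reach a barrier of 31.9 kcal/mol above the reactant at its lowest located minimum, in free energy (low modes after Grimme, 1 atm) at ωB97M-V/def2-TZVP//B3LYP-D3(BJ)/def2-SVP in the gas phase. One choice remains. For a dissolved species, the standard state of a free energy is the reference concentration to which that free energy refers. With that change, the harmonic treatment gives a barrier of 32.8 kcal/mol above the reactant at its lowest located minimum, in free energy (harmonic, 1 M) at ωB97M-V/def2-TZVP//B3LYP-D3(BJ)/def2-SVP in the gas phase. The low-mode treatment gives a barrier of 31.9 kcal/mol above the reactant at its lowest located minimum, in free energy (low modes after Grimme, 1 M) at ωB97M-V/def2-TZVP//B3LYP-D3(BJ)/def2-SVP in the gas phase.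

Now the level of theory. I keep the structures and swap the method. One set of structures, the saddle point and the minima on both sides as optimised at B3LYP-D3(BJ)/def2-SVP, gives a barrier in electronic energy above the reactant at its lowest located minimum in the gas phase of 24.0 kcal/mol at B3LYP-D3(BJ)/def2-SVP, 27.2 kcal/mol at B3LYP-D3(BJ)/def2-TZVP, 29.4 kcal/mol at M06-2X/def2-TZVP, 21.9 kcal/mol at PBE0-D3(BJ)/def2-SVP and 29.8 kcal/mol at ωB97M-V/def2-TZVP. I take the shifts one at a time, each against the level of the geometry. In electronic energy in the gas phase, the change from B3LYP-D3(BJ)/def2-SVP to B3LYP-D3(BJ)/def2-TZVP//B3LYP-D3(BJ)/def2-SVP raises the barrier, counted from the reactant at its lowest located minimum, by 3.2 kcal/mol. Next, in electronic energy in the gas phase, the change from B3LYP-D3(BJ)/def2-SVP to M06-2X/def2-TZVP//B3LYP-D3(BJ)/def2-SVP raises the barrier, counted from the reactant at its lowest located minimum, by 5.4 kcal/mol. Then in electronic energy in the gas phase, the change from B3LYP-D3(BJ)/def2-SVP to PBE0-D3(BJ)/def2-SVP//B3LYP-D3(BJ)/def2-SVP lowers the barrier, counted from the reactant at its lowest located minimum, by 2.1 kcal/mol.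

Solvent comes last, through four continuum treatments. The barrier, counted from the reactant at its lowest located minimum, moves by 0.3 kcal/mol on the way from the gas phase into a conductor-like polarizable continuum model of acetonitrile, at B3LYP-D3(BJ)/def2-SVP, in electronic energy: the two values count as about the same. Then the barrier, counted from the reactant at its lowest located minimum, moves by 0.1 kcal/mol on the way from the gas phase into the SMD (solvation model based on density) continuum model of acetonitrile, at B3LYP-D3(BJ)/def2-SVP, in electronic energy: the two values count as about the same. Next, the barrier, counted from the reactant at its lowest located minimum, moves by 0.2 kcal/mol on the way from the gas phase into a conductor-like polarizable continuum model of toluene, at B3LYP-D3(BJ)/def2-SVP, in electronic energy: the two values count as about the same. Finally, the barrier, counted from the reactant at its lowest located minimum, moves by 0.1 kcal/mol on the way from the gas phase into the SMD (solvation model based on density) continuum model of toluene, at B3LYP-D3(BJ)/def2-SVP, in electronic energy: the two values count as about the same.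

Where does the step lead? The path ends with a -43.3 kcal/mol reaction energy between the minima at the two ends of the path, in electronic energy at B3LYP-D3(BJ)/def2-SVP in the gas phase. It also shows a -46.6 kcal/mol reaction energy between the minima at the two ends of the path, in electronic energy at ωB97M-V/def2-TZVP//B3LYP-D3(BJ)/def2-SVP in the gas phase.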